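Look at what sits on the reacting atoms in this reaction: `[BH3-:6][NH3+:9].Fc1ccccc1[N:4]=[CH2:3]>>[BH2:6][NH2:9].Fc1ccccc1[NH:4][CH3:3]`. As drawn, from left to right, this step is a transfer of two hydrogens from an amine borane to an imine. What do you see at the boron end of the left-hand molecule? B6 bears three hydrogens, H6 among them, and carries a formal minus charge. Its neighbour N9 also bears three hydrogens, H9 among them, and carries a formal plus charge. And the imine? C3 is a methylene end, joined by a double bond to N4. N4 bears no hydrogen and is bonded to a benzene ring, and you will find a fluorine on the ring carbon next to the one bearing N4. What stands on the right? One product holds B6 and N9, each with two hydrogens, and you see no formal charges on it. The other is an amine: N4 bears the former H9, the ring and C3, and C3 is a methyl group. Which hydrogen goes where? H6 passes from B6 to C3: B6-H6 breaks and H6-C3 forms. H9 passes from N9 to N4: H9-N9 breaks and H9-N4 forms. C3-N4 drops to a single bond. Reaction energies are differences between the separate, relaxed molecules of the two sides; electronic energies in the gas phase are used throughout; the geometries come from B3LYP-D3(BJ)/def2-SVP and stay the same at both levels. The reaction energy of this step is -37.5 kcal/mol at B3LYP-D3(BJ)/def2-SVP, -36.6 kcal/mol at B3LYP-D3(BJ)/def2-TZVP; that is a shift of +0.9 kcal/mol. Among the 127 steps counted for this class, the median shift is +1.1 kcal/mol, with eight of ten between +0.5 kcal/mol and +1.8 kcal/mol; this step, one of those counted, lies inside that span. With a further step of this class in hand, the class's rule gives its reaction energy at B3LYP-D3(BJ)/def2-TZVP as the one at B3LYP-D3(BJ)/def2-SVP plus 1.1 kcal/mol, give or take 0.7 kcal/mol, as far as that span reaches from the median; it is the shift's spread that the margin measures: how near either level comes to the true value is another matter. Applied to this step, the rule turns -37.5 kcal/mol into -36.4 kcal/mol (plus 1.1 kcal/mol); the value computed at B3LYP-D3(BJ)/def2-TZVP is -36.6 kcal/mol; 0.2 kcal/mol apart, inside the margin.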